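In `C[C:9]#[N+:8][CH2-:4]`, a methyl group sits on C9 and a methylene end, C4, sits on N8. In `C[C:5](C=O)=[CH2:7]`, C5 carries a methyl group and an aldehyde group, and C7 is a methylene end. The product is `C[C:9]1=[N:8][CH2:4][C@@:5](C)(C=O)[CH2:7]1`. As drawn, from left to right, this step is a 1,3-dipolar cycloaddition of a nitrile ylide to an alkene. The ylide is a chain of three atoms, C9, N8 and C4, with a triple bond from C9 to N8, a formal plus on N8 and a formal minus on C4. The alkene has its double bond between C5 and C7. On the product side, C9-C7 forms and C4-C5 forms, while C7-C5 drops to a single bond. The triple bond between C9 and N8 is a double bond in the product, and both formal charges are gone. The product is a five-membered ring of four carbons and one nitrogen. C5 now bears the methyl group, the aldehyde group, C4 and C7, and it is drawn with a defined configuration. A reaction energy is the difference between the separate, relaxed molecules of the two sides; electronic energies in the gas phase are used throughout; both levels are run on one set of geometries, from B3LYP-D3(BJ)/def2-SVP. From M06-2X/def2-TZVP to ωB97M-V/def2-TZVP this step's reaction energy goes from -71.1 kcal/mol to -75.0 kcal/mol: the reaction energy shifts by -3.9 kcal/mol. Over 262 counted steps of this class, the shift has its median at -3.8 kcal/mol; -4.3 kcal/mol to -3.4 kcal/mol holds eight of ten; among those counted, this step lies inside that span. On a further step of the class, its reaction energy at M06-2X/def2-TZVP less 3.8 kcal/mol stands for the one at ωB97M-V/def2-TZVP; 0.5 kcal/mol is the margin (how far that span reaches from its median); it is the shift's spread that the margin measures: how near either level comes to the true value is another matter. For this step the rule yields -71.1 kcal/mol less 3.8 kcal/mol, that is -74.9 kcal/mol, where ωB97M-V/def2-TZVP gives -75.0 kcal/mol; the two values lie 0.1 kcal/mol apart, inside the margin.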